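Exam question: for the step `CCOC(=O)[C:7]#[N+:5][O-:2].C/[CH:3]=[N:9]/C>>CCOC(=O)[C:7]1=[N:5][O:2][C@@H:3](C)[N:9]1C`, how high is the barrier, and how does that number depend on what is counted and on how it is computed?

Two bonds have to be made, C7-N9 and O2-C3. No bond is drawn as breaking outright: N9-C3 drops to a single bond, and C7-N5 is drawn triple on the left and double on the right. The step drawn here, read from left to right, is a 1,3-dipolar cycloaddition of a nitrile oxide to an imine. The product holds a ring of five atoms, with the ester group on C7, a methyl group on N9 and a methyl group on C3. On the left N5 bears a formal positive charge and O2 a formal negative charge; the product is drawn with neither.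

Three things are open. How high does the saddle point stand above the two separated molecules? How does that height change from one kind of energy to the next? And what becomes of it when the same geometries go to other levels or into a continuum medium?

To begin, the level is ωB97M-V/def2-TZVP//B3LYP-D3(BJ)/def2-SVP in the gas phase, the energies are given in electronic energy and a barrier is counted from the separated molecules, unless something else is named. For the bare electronic energy the calculation finds a barrier of 9.2 kcal/mol at ωB97M-V/def2-TZVP//B3LYP-D3(BJ)/def2-SVP in the gas phase, in electronic energy, above the separated molecules.

Now the kinds of energy, one at a time. The zero-point correction yields a barrier of 9.8 kcal/mol at ωB97M-V/def2-TZVP//B3LYP-D3(BJ)/def2-SVP in the gas phase, in electronic energy with zero-point energy, above the separated molecules. Enthalpy brings a barrier of 9.6 kcal/mol at ωB97M-V/def2-TZVP//B3LYP-D3(BJ)/def2-SVP in the gas phase, in enthalpy, above the separated molecules. Free energy comes next, with a barrier of 21.8 kcal/mol at ωB97M-V/def2-TZVP//B3LYP-D3(BJ)/def2-SVP in the gas phase, in free energy (harmonic, 1 atm), above the separated molecules. With the low modes treated after Grimme, the saddle point has a barrier of 22.5 kcal/mol at ωB97M-V/def2-TZVP//B3LYP-D3(BJ)/def2-SVP in the gas phase, in free energy (low modes after Grimme, 1 atm), above the separated molecules.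

The standard state of a free energy for dissolved species is the concentration, or for a gas the pressure, to which every species is referred. For the harmonic treatment, the change of standard state brings a barrier of 19.9 kcal/mol at ωB97M-V/def2-TZVP//B3LYP-D3(BJ)/def2-SVP in the gas phase, in free energy (harmonic, 1 M), above the separated molecules. For the low modes after Grimme, it brings a barrier of 20.7 kcal/mol at ωB97M-V/def2-TZVP//B3LYP-D3(BJ)/def2-SVP in the gas phase, in free energy (low modes after Grimme, 1 M), above the separated molecules.

Next comes the level of theory. Keeping the structures of the saddle point and of the minima on both sides as B3LYP-D3(BJ)/def2-SVP gave them, the barrier in electronic energy above the separated molecules in the gas phase is 4.4 kcal/mol at B3LYP-D3(BJ)/def2-SVP, 3.9 kcal/mol at B3LYP-D3(BJ)/6-31G(d), 8.8 kcal/mol at ωB97X-D/6-311+G(d,p), 7.5 kcal/mol at ωB97X-D/def2-SVP and 9.2 kcal/mol at ωB97M-V/def2-TZVP. Taking these in turn, with B3LYP-D3(BJ)/def2-SVP as the reference, B3LYP-D3(BJ)/6-31G(d)//B3LYP-D3(BJ)/def2-SVP moves the barrier, counted from the separated molecules, by no more than 0.5 kcal/mol, in electronic energy in the gas phase: the two values count as about the same. Next, with B3LYP-D3(BJ)/def2-SVP as the reference, ωB97X-D/6-311+G(d,p)//B3LYP-D3(BJ)/def2-SVP gives a barrier, counted from the separated molecules, that is 4.4 kcal/mol higher, in electronic energy in the gas phase. In the same comparison, with B3LYP-D3(BJ)/def2-SVP as the reference, ωB97X-D/def2-SVP//B3LYP-D3(BJ)/def2-SVP gives a barrier, counted from the separated molecules, that is 3.1 kcal/mol higher, in electronic energy in the gas phase.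

The medium is the final variation. On this question, going from the gas phase to a conductor-like polarizable continuum model of toluene at B3LYP-D3(BJ)/def2-SVP, in electronic energy, moves the barrier, counted from the separated molecules, by 0.3 kcal/mol: the two values count as about the same. Likewise, going from the gas phase to the SMD (solvation model based on density) continuum model of toluene at B3LYP-D3(BJ)/def2-SVP, in electronic energy, moves the barrier, counted from the separated molecules, by 0.1 kcal/mol: the two values count as about the same. In the same way, going from the gas phase to a conductor-like polarizable continuum model of acetonitrile at B3LYP-D3(BJ)/def2-SVP, in electronic energy, moves the barrier, counted from the separated molecules, by 0.7 kcal/mol: the two values count as about the same. Finally, going from the gas phase to the SMD (solvation model based on density) continuum model of acetonitrile at B3LYP-D3(BJ)/def2-SVP, in electronic energy, moves the barrier, counted from the separated molecules, by 0.6 kcal/mol: the two values count as about the same.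

Where does the step lead? The ring closes with a -30.6 kcal/mol reaction energy at B3LYP-D3(BJ)/def2-SVP in the gas phase, in electronic energy, between the minima at the two ends of the path. The step has a -38.6 kcal/mol reaction energy at ωB97M-V/def2-TZVP//B3LYP-D3(BJ)/def2-SVP in the gas phase, in electronic energy, between the minima at the two ends of the path.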